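Bonds to make and break in `C1CC(/[CH:3]=[S+:7]/[O-:4])C1.C[C:2]#[C:8]Br>>C[C:2]1=[C:8](Br)[O:4][S:7][C@@H:3]1C1CCC1`: C3-C2 forms, O4-C8 forms, and no bond breaks outright. Beyond those two new bonds, the change is one of bond order. C3-S7 is drawn double in the starting molecule and drops to a single bond. C2-C8 is drawn triple in the other starting molecule and drops to a double bond. O4-S7 is drawn single on both sides of the arrow.

The molecule that holds C3 is a sulfine: a chain of three atoms, C3, S7 and O4, with C3 doubly bonded to S7, a formal positive charge on S7 and a formal negative charge on O4. The other molecule is an alkyne, with C2 and C8 as its two triply bonded carbons. The product is one neutral molecule with a five-membered ring, and no formal charges are drawn in it. Going round that ring: C2, C8, O4, S7, C3, and back to C2. The step drawn here, read from left to right, is a 1,3-dipolar cycloaddition of a sulfine (a thiocarbonyl oxide) to an alkyne.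

Now the reacting atoms one at a time, and what each carries as drawn. C3 carries one hydrogen and a cyclobutyl group, a four-membered carbon ring joined to C3 through one of its ring carbons, so that ring stays outside the reacting atoms. S7 is bound to C3 and O4 on both sides of the arrow, and to nothing else. O4 is terminal in the sulfine, bound to S7 alone; in the product it is bound to S7 and C8. C2 carries a methyl group. C8 carries a bromine atom. Both groups stay on their carbons in the product.

The drawing fixes the pairing: the carbon end of the sulfine, C3, goes to the methyl-bearing C2, and the oxygen end, O4, goes to the bromine-bearing C8. In the product C8 holds bromine and O4, and C2 holds the methyl group and C3, with C2-C8 as the ring's double bond. C3 ends as a saturated ring carbon with four different neighbours: hydrogen, the cyclobutyl group, S7 and C2. The drawing gives it a defined configuration.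

At the saddle point the reacting atoms C3, S7, O4, C8 and C2 form a ring of five atoms. The path was followed from that saddle point down to both ends. How far along it does the saddle point lie for C3-C2 and O4-C8?

At B3LYP-D3(BJ)/def2-SVP in the gas phase: electronic energies, counted from the complex of the two partners; a bond's progress is the share made of its change in Wiberg bond order between the path's two ends. 18.3 kcal/mol up to the saddle point, -63.1 kcal/mol from end to end of the path. The saddle point has C3-C2 at 2.30 Å (bond order 0.30) and O4-C8 at 2.16 Å (bond order 0.28). On the mean the two forming bonds have come 28% of their way at the saddle point; the 405 steps of its class computed alike show a median of 30%, eight of ten between 28% and 31%: this step lies at the lower edge of that span, within a point of its end. Of these steps the half with a reaction energy of -57.5 kcal/mol or under has its saddle points at a median of 29%, the other half at 30%: within a point of each other: in this class the two halves do not part; this step is of the more downhill half. Three classes, computed alike and ordered by their median reaction energies, each with that median and, behind it, the median of how far the bonds have come at its saddle points: this step's class, 405 steps: -57.5 kcal/mol, 30%; a 1,3-dipolar cycloaddition of an azide to an alkene, 434 steps: -21.0 kcal/mol, 35%; a [2+2] cycloreversion of a beta-lactam to an alkene and an isocyanate, 34 steps: +13.8 kcal/mol, 66%. On a next step of this step's class allow for 2 points to either side of the class's median: eight of ten or more of its steps lie within that. The def2-SVP basis is too small for the bonds of oxidised sulfur. On the same geometries the more reliable ωB97M-V/def2-TZVP gives this step a barrier of 26.2 kcal/mol and a reaction energy of -53.6 kcal/mol. At ωB97M-V/def2-TZVP the median reaction energy for this step's class would be about -50 kcal/mol in place of -57.5 kcal/mol.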